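`c12c(N)nc(cc1n(cn2)C1([CH2:1][N:2]([CH2:4]1)[C:6]([c:7]1[cH:5]cn(c1)CC1CCN([C@@H]2CCCCC=C2)CC1)=[O:3])C)C`

On the nitrogen N2 we find the ring carbons C1 and C4 of an azetidine, and on the carbonyl carbon C6 we find the oxygen O3 and the pyrrole carbon C7. `c12c(N)nc(cc1n(cn2)C1([CH2:1][N:2]([CH2:4]1)[C:6]([c:7]1[cH:5]cn(c1)CC1CCN([C@@H]2CCCCC=C2)CC1)=[O:3])C)C` The far corner of the azetidine carries a methyl group and a fused imidazopyridine, while the pyrrole nitrogen carries a methylene link to a piperidine, whose nitrogen bears a cycloheptene ring. The motion is a turn around the carbon-nitrogen bond in a tertiary amide. The azetidine therefore swings about C6-N2 while the carbonyl and pyrrole stand on the other end of that bond. A neural network potential named OrbMol v2 supplied both energies and geometries. The drawing leaves us several questions for the board. Which ring carbon sits beside O3 at each end of the motion? How far does C6-N2 stretch at the top of the path? Does N2 fold as the turn proceeds? Does the pyrrole stay put, or does it move with the carbonyl? What does the passage cost?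

We start with the ring carbons. C4 and C1 trade places: C4 is on the side of O3 in the form it leaves, C1 in the form it reaches. The torsion O3-C6-N2-C1 goes from about 145° in the form it leaves to 51° at the saddle point and to about -15° in the form it reaches. At the transition state the torsion O3-C6-N2-C4 comes to -51°; it is about 15° in the form it leaves and about -145° in the form it reaches. At the transition state C4 and C1 straddle the carbonyl plane and lean toward O3.

Now we write the bond lengths and the geometry at nitrogen on the board. C6-N2 moves from 1.37 Å in the form it leaves to 1.44 Å in the transition state and to 1.37 Å in the form it reaches. The angle sum at N2 goes from 345° in the form it leaves to about 320° in the transition state and to 344° in the form it reaches. C6-O3 passes from 1.22 Å through 1.21 Å at the saddle point to 1.22 Å.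

Next we look past the carbonyl carbon toward the pyrrole, where C7 is bonded to C5. The group joined through C6-C7 turns as well. At the transition state the departure from flat about C6-C7 comes to about 0°; it is about 20° in the form it leaves and about 20° in the form it reaches. OrbMol v2 was trained to match ωB97M-V with def2-TZVPD. With the shapes in hand, we turn to the energy column. Counting starts at the starting minimum, with gas-phase electronic energy. We read off a barrier of 12.6 kcal/mol for this passage. The barrier belongs to a single initial conformer. The end minus the start is 0.2 kcal/mol, too little to call one the lower. Just one of the two ways over the top was calculated.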